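`[CH:7]#[N+:1][S-:2].c1coc([CH:8]=[O:9])n1`

What happens to the barrier of this ring closure when the hydrogen on C7 of `[CH:7]#[N+:1][S-:2]` is replaced by a cyanomethyl group, as in `N#CC[C:7]#[N+:1][S-:2]`?

Let us put both reactions on the board and take them slowly. The hydrogen member is `[CH:7]#[N+:1][S-:2].c1coc([CH:8]=[O:9])n1>>c1coc([C@@H:8]2[S:2][N:1]=[CH:7][O:9]2)n1`, and the cyanomethyl member is `N#CC[C:7]#[N+:1][S-:2].c1coc([CH:8]=[O:9])n1>>N#CC[C:7]1=[N:1][S:2][C@@H:8](c2ncco2)[O:9]1`. The partner in both is `c1coc([CH:8]=[O:9])n1`, where C8 is the carbonyl carbon, double-bonded to O9 and attached to the oxazole ring. In each of the other reactants we read a chain: C7 is triply bonded to N1, and N1 carries S2.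

Two bonds form: C7-O9 and S2-C8. The product carries a new five-membered ring. C7-N1, a triple bond in the drawn reactant, is a double bond in the drawn product, and O9-C8 drops to a single bond.

Now, where does the change sit? The varied group stands on C7 itself, an atom that gains a bond. The cyanomethyl group is a methylene carrying a cyano group, and it is joined directly to that atom. Our questions follow from the drawing. How high is the barrier in each member? What do we find at C7-O9, the bond that grows from the substituted atom? Does S2-C8 register the change, with S2 joined to C7 through N1? And where does each reaction end?

We begin with the energies. The setting, unless another is named: electronic energy, ωB97M-V/def2-TZVP//B3LYP-D3(BJ)/def2-SVP, the gas phase, with a barrier measured from the separated molecules. In the calculation, going from the hydrogen member to the cyanomethyl member lowers the barrier in electronic energy above the separated molecules at ωB97M-V/def2-TZVP//B3LYP-D3(BJ)/def2-SVP in the gas phase by 5.7 kcal/mol, from 4.5 kcal/mol to -1.2 kcal/mol.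

Now we turn to the two saddle points, looking at C7-O9 and then at S2-C8. The optimised structures show C7-O9 at 1.93 Å and S2-C8 at 2.68 Å at the transition state of the hydrogen member and C7-O9 at 1.93 Å and S2-C8 at 2.62 Å at the transition state of the cyanomethyl member. We need one definition on the board before we compare them: by bond order is meant the Wiberg bond order in the IAO basis, by charge the IAO charge, at B3LYP-D3(BJ)/def2-SVP. Set side by side, the two members are about the same in the C7-O9 distance, the charge on S2, the charge on O9 and the charge on C8, all at the transition state. For the bond at the other end of the forming ring, S2-C8 at the transition state of the cyanomethyl member, 2.62 Å, is shorter than that bond at the transition state of the hydrogen member, 2.68 Å.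

How evenly do the two bonds change? Here, at the transition state of the hydrogen member, S2-C8 and C7-O9 are about equally far along. Placing the saddle point along the path, the transition state is early in both members.

What sits on the substituted atom itself? The charge on C7 at the transition state of the hydrogen member, 0.08 e, is more negative than that at the transition state of the cyanomethyl member, 0.26 e.

Where does each reaction end? By the computed energies, the reaction energy in electronic energy between the separate, relaxed molecules of the two sides at ωB97M-V/def2-TZVP//B3LYP-D3(BJ)/def2-SVP in the gas phase for the hydrogen member, -41.9 kcal/mol, is higher than that for the cyanomethyl member, -46.7 kcal/mol.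

We return to the barrier for a closing pair of computed values: the barrier in electronic energy above the separated molecules at B3LYP-D3(BJ)/def2-SVP in the gas phase for the hydrogen member, 1.4 kcal/mol, is higher than that for the cyanomethyl member, -4.2 kcal/mol.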